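`CC(=O)O[C@H]1C[C@@H:3]2[CH:1]=[N:4][C@@:9]1(C)[N:5]=[N:2]2`

A methyl group sits on C9, a hydrogen sits on C3, and the ring carbon bonded to C9 carries an acetate group, as the reaction shows: `CC(=O)O[C@H]1C[C@@H:3]2[CH:1]=[N:4][C@@:9]1(C)[N:5]=[N:2]2>>CC(=O)O[C@H]1C[CH:3]=[CH:1][N:4]=[C:9]1C.[N:2]#[N:5]`. The step drawn here, read from left to right, is a retro-Diels-Alder loss of dinitrogen from the bicyclic adduct of an azine and an alkene. The reactant is a bicycle whose two bridgehead carbons, C9 and C3, are linked by three bridges of two atoms each. One bridge is the nitrogen pair N5 and N2, joined by a double bond, with N5 bonded to C9 and N2 bonded to C3. Another is the pair C1 and N4, also joined by a double bond, with N4 bonded to C9 and C1 bonded to C3. The remaining bridge is the acetate-bearing carbon and a methylene carbon, and that methylene carbon is bonded to C3. Two molecules stand on the product side. One is a single ring of six atoms, five carbons and one nitrogen. The other is dinitrogen, made up of N2 and N5. C9-N5 breaks and N2-C3 breaks. No bond on the product side joins a pair of atoms that was unbonded in the reactant. In the ring, C9-N4 rises to a double bond, C3-C1 rises to a double bond, and C1-N4 drops to a single bond. N5-N2 rises to a triple bond. Electronic energies in the gas phase are used throughout; the geometries come from B3LYP-D3(BJ)/def2-SVP and stay the same at both levels; each reaction energy is taken between the separate, relaxed molecules of the two sides. For this step the calculation gives a reaction energy of -32.2 kcal/mol at B3LYP-D3(BJ)/def2-SVP and of -34.3 kcal/mol at ωB97M-V/def2-TZVP: a shift of -2.1 kcal/mol. In this class, with 538 steps counted, shifts run from -3.6 kcal/mol to -2.4 kcal/mol in eight cases of ten, with a median of -3.1 kcal/mol; this step, one of those counted, lies over that span. With a further step of this class in hand, take 3.1 kcal/mol off the value at B3LYP-D3(BJ)/def2-SVP, and the result estimates its reaction energy at ωB97M-V/def2-TZVP, with a margin of 0.7 kcal/mol, that span's farthest reach from its median; that margin is on the change of level alone. On this step: -32.2 kcal/mol less 3.1 kcal/mol gives -35.3 kcal/mol; the calculation at ωB97M-V/def2-TZVP has -34.3 kcal/mol, 1.0 kcal/mol away, outside the margin.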